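In `FC(F)[C:8]#[N+:4][S-:1].CCO[CH:2]=[C:7](C)C>>CCO[C@@H:2]1[S:1][N:4]=[C:8](C(F)F)[C:7]1(C)C`, a difluoromethyl group sits on C8, an ethoxy group and a hydrogen sit on C2, and two methyl groups sit on C7. As drawn, from left to right, this step is a 1,3-dipolar cycloaddition of a nitrile sulfide to an alkene.

What does each molecule bring to the reaction? The nitrile sulfide `FC(F)[C:8]#[N+:4][S-:1]` is an open chain of C8, N4 and S1. C8 and N4 share a triple bond, N4 carries a formal positive charge, and S1, at the end of the chain, carries a formal negative charge. The carbon of the difluoromethyl group bears two fluorines and one hydrogen. The alkene `CCO[CH:2]=[C:7](C)C` has its double bond between C2 and C7. Its two ends differ: C2 is joined to oxygen and bears a hydrogen, while C7 holds two methyl carbons and no hydrogen.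

Which bonds change, and between which atoms? Two bonds form. C8-C7 is a new bond between the carbon of the nitrile sulfide and the methyl-bearing end of the alkene. S1-C2 is a new bond between the terminal sulfur and the ethoxy-bearing end. C7-C2 drops to a single bond. C8-N4, a triple bond in the reactant, is a double bond in the product. The bond between nitrogen and sulfur is single on both sides.

What is new in the product? The product `CCO[C@@H:2]1[S:1][N:4]=[C:8](C(F)F)[C:7]1(C)C` holds a ring of five atoms, closed by the two new bonds. C7 now bears four carbons. C2 bears sulfur, oxygen, carbon and hydrogen, and is drawn with a defined configuration. S1 and N4 carry no formal charge.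

The geometries come from B3LYP-D3(BJ)/def2-SVP; the barriers, electronic energies in the gas phase, count from the complex of the two partners. The barriers here count from the complex to which the two molecules first bind: at B3LYP-D3(BJ)/def2-SVP it lies 9.2 kcal/mol below them, and from them the barrier would read -2.2 kcal/mol, a negative number. The depth of the complex is no sharp number here: in a double-zeta basis close partners borrow each other's basis functions, and that lowers both the complex and the transition state by a few kcal/mol against the separated molecules.

From B3LYP-D3(BJ)/def2-SVP to B3LYP-D3(BJ)/def2-TZVP this step's barrier goes from 7.0 kcal/mol to 8.1 kcal/mol: by +1.1 kcal/mol. Its class, 667 steps computed alike, has a median of +0.7 kcal/mol for that change, with eight of ten from +0.1 kcal/mol to +1.1 kcal/mol: this step lies at the upper edge of that span. In eight of ten or more of these steps the class's median, added to the barrier at B3LYP-D3(BJ)/def2-SVP, gave the barrier at B3LYP-D3(BJ)/def2-TZVP to within 0.6 kcal/mol: on a next step of the class computed alike allow for that much. For this step the sum is 7.7 kcal/mol and the barrier at B3LYP-D3(BJ)/def2-TZVP 8.1 kcal/mol: 0.4 kcal/mol apart, within the allowance; taken as it is, the barrier at B3LYP-D3(BJ)/def2-SVP misses that at B3LYP-D3(BJ)/def2-TZVP by 1.1 kcal/mol; this step is itself among the 667 steps counted.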